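The forecaster could see the drawn structures, the list of bonds that change, and nothing that a calculation returns: no geometry, no energy, no bond order. The reactants are `NOC(N)=O` and `CCO`; the products are `CC=O`, `NO` and `NC=O`. With labels the step reads `N[O:9][C:2](N)=O.C[CH2:6][OH:4]>>C[CH:6]=[O:4].N[OH:9].N[CH:2]=O`. Between the reactant and product pictures, H6-C2 forms and H4-O9 forms, while C6-H6 breaks, O4-H4 breaks and C2-O9 breaks. At the transition state the reacting atoms form a ring of six atoms.

The forecaster reasoned that C2 would accept a hydride poorly because nitrogen and O9 both donate into it. It reasoned further that substitution at this trigonal carbon should force the hydrogen to arrive while the leaving group departs. The forecaster judged that uncatalysed transfers of this kind between neutral molecules should be costly, and it thought that the proton relay to O9 would give some relief. For the geometry, the forecaster expected H6 to be roughly shared between the two carbons. It argued that a poor acceptor should require the hydrogen to be substantially handed over, so that C6-H6 would be the more stretched of the two contacts. The forecaster assumed an energy change close to zero, and it concluded that the transition state would be central.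

The RGD1 data set gives the saddle point and the energies: electronic energies at B3LYP-D3/TZVP in the gas phase, each side as the set optimised it, each molecule on its own. Ours, on the set's geometries, are the bond orders (Wiberg, IAO basis) and the IAO charges, at B3LYP-D3(BJ)/def2-SVP. The set assigned the saddle point to this reaction with a trained classifier, and it reports no path followed from it at a DFT level.

The hydrogen between the two carbons comes up for inspection at the outset of the geometric account. On the acceptor side the optimised saddle point has H6-C2 at 1.34 Å at the transition state. The forecast of 1.32 Å for H6-C2 was 0.02 Å too short, which counts as a hit. On the donor side the same structure shows C6-H6 at 1.33 Å. As to that distance: the forecast of 1.38 Å for C6-H6 was 0.05 Å too long, which counts as a hit. In bond-order terms, C6-H6 and H6-C2 are about equally far along at the transition state.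

The remaining three contacts of the ring are H4-O9 at 1.23 Å at the transition state, O4-H4 at 1.18 Å and C2-O9 at 1.84 Å. For the proton, H4-O9 and O4-H4 are about equally far along at the transition state. The carbon-oxygen bond of the ethanol fragment appears as C6-O4 with a bond order of 1.26 at the transition state. For the leaving group, C2-O9 has made 58% of its change in bond order.

The position of the saddle point is a question about all five bonds. The several forming and breaking bonds have made 51% of their change in bond order on average. The blind forecast that the transition state would be central holds: the saddle point is central.

The energies complete the account. The data set has a 17.3 kcal/mol reaction energy. At this level, with each molecule on its own, the step is more uphill than the forecaster assumed. For the back reaction there is a 37.7 kcal/mol reverse barrier above the separate products. In the forward direction the calculation gives a barrier of 55.0 kcal/mol above the separate reactants. The blind forecast of 50.0 kcal/mol for the barrier was 5.0 kcal/mol too low.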